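`C/[CH:7]=[N:2]\[C:9](O)=[C:1](/C)O`

C1-C7, C9-C1, C9-N2 and C7-N2 are the bonds that have to change in `C/[CH:7]=[N:2]\[C:9](O)=[C:1](/C)O>>C[CH:7]1[N:2]=[C:9](O)[C:1]1(C)O`. In this step, as in every member of its class, a carbon-carbon bond forms, a carbon-nitrogen single bond becomes a double bond, a carbon-carbon double bond becomes a single bond and a carbon-nitrogen double bond becomes a single bond; the members are steps that start from one molecule, all from a public data set and recomputed here. In the steps of one class the same bonds change and the same ones share an atom; the members have at most 10 non-hydrogen atoms. C1-C7 is the one bond that forms, and it joins the two ends of the chain. The other three bonds are already present in the reactant: C9-C1 drops to a single bond, C9-N2 rises to a double bond, and C7-N2 drops to a single bond. No bond breaks outright. The reactant is an open-chain azadiene, and its chain C7, N2, C9, C1 has a double bond at each end and a single bond in the middle. C7 bears a methyl group and one hydrogen. N2 bears nothing beyond its two chain neighbours. C9 bears a hydroxyl group, and C1 bears a hydroxyl group and a methyl group, so the C9-C1 unit is an enediol. The product is a four-membered ring of C1, C7, N2 and C9, a lactim whose one ring double bond lies between C9 and N2. Within it C1 is a quaternary carbon with its methyl and hydroxyl groups, C7 is a saturated carbon with its methyl group and hydrogen, and the hydroxyl group on C9 now stands on a carbon-nitrogen double bond. The two barriers told here count from the minimum at the reactant end of the path; in this class one molecule passes through the saddle point; all at B3LYP-D3(BJ)/def2-SVP in the gas phase, the geometries and harmonic frequencies too. The zero-point energy is the vibrational energy left at absolute zero; the saddle point's share less the starting point's is added to the electronic barrier. The electronic barrier of this step, 35.5 kcal/mol, becomes 34.9 kcal/mol with zero-point energy: the correction amounts to -0.6 kcal/mol. Four in five of 190 counted steps of the class show a correction from -1.7 kcal/mol to -0.4 kcal/mol, median -0.9 kcal/mol; this step's correction lies inside that range. An estimate for a further step of the class: its electronic barrier with 0.9 kcal/mol taken off, give or take 0.8 kcal/mol; at least four counted steps in five bear that out. Applied here the rule yields 34.6 kcal/mol, the calculation 34.9 kcal/mol; that leaves 0.3 kcal/mol, which is inside the margin.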